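`CC[C:9](C)=[N+:1]=[N-:4].OC[C:8]#[CH:3]`

A methyl group and an ethyl group sit on C9, the carbon of the diazo compound that carries the two nitrogens, and a hydroxymethyl group sits on C8 of the alkyne, propargyl alcohol, whose other alkyne carbon, C3, bears a single hydrogen. The reaction as drawn is `CC[C:9](C)=[N+:1]=[N-:4].OC[C:8]#[CH:3]>>CC[C@@:9]1(C)[N:1]=[N:4][CH:3]=[C:8]1CO`. The step drawn here, read from left to right, is a 1,3-dipolar cycloaddition of a diazo compound to an alkyne.

The diazo unit is a chain of three atoms, C9, N1 and N4, with a formal plus charge on N1, the middle atom, and a formal minus charge on N4, the end atom. C9 is drawn with a double bond to N1 and has no hydrogen on it. The alkyne brings two atoms, C8 and C3, joined by a triple bond. C8 is the inner carbon, with the methylene of the hydroxymethyl group on it, and C3 is the terminal carbon.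

Two new bonds are drawn. C9-C8 forms between the diazo carbon and the inner alkyne carbon, and N4-C3 forms between the end nitrogen and the terminal alkyne carbon. C9-N1 drops to a single bond. C8-C3 drops to a double bond. N1-N4 is drawn as a double bond on both sides of the arrow. At the saddle point the reacting atoms form a ring of five atoms.

The product carries a new five-membered ring with no formal charges. C9 now bears four different groups: methyl, ethyl, N1 and C8. It is a stereocentre, drawn as a single mirror image. C8 keeps its hydroxymethyl group and C3 its hydrogen.

Electronic energies in the gas phase, barriers from the separated molecules; both levels on geometries from B3LYP-D3(BJ)/def2-SVP. The barrier of this step: 7.9 kcal/mol at B3LYP-D3(BJ)/def2-SVP; 10.1 kcal/mol at B3LYP-D3(BJ)/def2-TZVP; the move, +2.2 kcal/mol. The class's own record, 226 steps computed alike: a median move of +2.8 kcal/mol, eight of ten from +1.8 kcal/mol to +4.6 kcal/mol: this step lies inside that span. In eight of ten or more of these steps the class's median, added to the barrier at B3LYP-D3(BJ)/def2-SVP, gave the barrier at B3LYP-D3(BJ)/def2-TZVP to within 1.8 kcal/mol: on a next step of the class computed alike allow for that much. Held against this step: the sum, 10.7 kcal/mol, lies 0.6 kcal/mol from the barrier at B3LYP-D3(BJ)/def2-TZVP, 10.1 kcal/mol: inside the allowance.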